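`FC(F)(F)[N+:8](=[O:9])[O-:2].[CH2:3]=[CH2:7]`

The ring to watch holds five atoms at the saddle point: O9, N8 and O2 from the nitro group of `[O:9]=[N+:8]([O-:2])C(F)(F)F`, and C3 and C7 from `[CH2:3]=[CH2:7]`. N8 carries the trifluoromethyl group throughout. Two new bonds are needed: O9-C3 forms and O2-C7 forms. In the same step C3-C7 drops to a single bond and O9-N8 drops to a single bond. What comes out is `FC(F)(F)[N:8]1[O:9][CH2:3][CH2:7][O:2]1`, with N8 bonded to O9 and O2, and C3 bonded to C7. As drawn, from left to right, this step is a 1,3-dipolar cycloaddition of a nitro compound to an alkene.

The saddle point and the minima on both sides were optimised at B3LYP-D3(BJ)/def2-SVP, and every other level here is a single-point energy on those same structures. Reading a result like this, I have two questions. How high is the barrier at each level? And how far does each number sit from the one at the level that supplied the geometry?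

To fix the ground rules, barriers are counted from the separated molecules; unless something else is named they are given in electronic energy, in the gas phase, at B3LYP-D3(BJ)/def2-SVP. On that footing the calculation gives a barrier in electronic energy above the separated molecules at B3LYP-D3(BJ)/def2-SVP in the gas phase that comes to 15.3 kcal/mol. Changing the basis set alone leads to a barrier in electronic energy above the separated molecules at B3LYP-D3(BJ)/6-31G(d)//B3LYP-D3(BJ)/def2-SVP in the gas phase that comes to 12.8 kcal/mol. Two further levels change functional and basis set at once. The first yields a barrier in electronic energy above the separated molecules at ωB97M-V/def2-TZVP//B3LYP-D3(BJ)/def2-SVP in the gas phase that comes to 21.0 kcal/mol. The second yields a barrier in electronic energy above the separated molecules at ωB97X-D/6-311+G(d,p)//B3LYP-D3(BJ)/def2-SVP in the gas phase that comes to 20.9 kcal/mol.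

The other end of the step is the ring product. What does `FC(F)(F)N1OCCO1` come to against the two starting molecules? The step has a reaction energy of -17.1 kcal/mol in electronic energy between the separate, relaxed molecules of the two sides at B3LYP-D3(BJ)/def2-SVP in the gas phase. With the basis set changed, the step has a reaction energy of -21.3 kcal/mol in electronic energy between the separate, relaxed molecules of the two sides at B3LYP-D3(BJ)/6-31G(d)//B3LYP-D3(BJ)/def2-SVP in the gas phase. Next stands a reaction energy of -21.8 kcal/mol in electronic energy between the separate, relaxed molecules of the two sides at ωB97M-V/def2-TZVP//B3LYP-D3(BJ)/def2-SVP in the gas phase. Then comes a reaction energy of -18.4 kcal/mol in electronic energy between the separate, relaxed molecules of the two sides at ωB97X-D/6-311+G(d,p)//B3LYP-D3(BJ)/def2-SVP in the gas phase.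

Now back to the barrier, with each level set against the one that supplied the geometry, in the same order. Taking the basis set first, going from B3LYP-D3(BJ)/def2-SVP to B3LYP-D3(BJ)/6-31G(d)//B3LYP-D3(BJ)/def2-SVP, in electronic energy in the gas phase, lowers the barrier, counted from the separated molecules, by 2.5 kcal/mol. Next, going from B3LYP-D3(BJ)/def2-SVP to ωB97M-V/def2-TZVP//B3LYP-D3(BJ)/def2-SVP, in electronic energy in the gas phase, raises the barrier, counted from the separated molecules, by 5.7 kcal/mol. Finally, going from B3LYP-D3(BJ)/def2-SVP to ωB97X-D/6-311+G(d,p)//B3LYP-D3(BJ)/def2-SVP, in electronic energy in the gas phase, raises the barrier, counted from the separated molecules, by 5.6 kcal/mol.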